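The bonds to be made and broken are read from the drawn reaction: `C[C:5](=[O:1])[CH:3]=[C:2]=[O:10].FC(F)(F)[C:6]#[CH:7]>>C[c:5]1[o:1][cH:7][c:6](C(F)(F)F)[c:2](=[O:10])[cH:3]1`. On the left stand the ketene `CC(=O)C=C=O` and the alkyne `C#CC(F)(F)F`, and on the right stands one product, `Cc1cc(=O)c(C(F)(F)F)co1`. The step drawn here, read from left to right, is a [4+2] cycloaddition of an alpha-oxoketene with an alkyne to a 4H-pyran-4-one.

Two bonds form, O1-C7 and C2-C6, and none of the bonds drawn on the left breaks outright. O1-C7 joins the ketone oxygen of the ketene to the terminal carbon of the alkyne, the one that carries hydrogen. C2-C6 joins the ketene carbon that bears O10 to the alkyne carbon that carries the trifluoromethyl group. The remaining changes are bookkeeping among atoms that are already bonded. O1-C5 starts as the ketone double bond and drops to a single bond. C3-C2 starts as the carbon-carbon double bond of the ketene and drops to a single bond. C5-C3 starts as a single bond and rises to a double bond. C7-C6 starts as the triple bond of the alkyne and ends as a double bond. C2-O10 is drawn as a double bond on both sides of the arrow.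

Now for what sits on these atoms. On the left, O1 is bonded only to C5. C5 carries the methyl group, and that methyl group stays on C5 in the product, where C5 is bonded to the ring oxygen. C3 carries one hydrogen and is bonded to both C5 and C2. C2 carries O10 and has no hydrogen. On the alkyne, C6 carries the trifluoromethyl group and C7 carries the hydrogen.

The product is a six-membered ring. Walking round it gives O1, C7, C6, C2, C3, C5 and back to O1. Four of those ring atoms come from the ketene, O1, C5, C3 and C2, and two come from the alkyne, C6 and C7. O10 stays outside the ring as the carbonyl oxygen on C2. In the product, the carbon with the trifluoromethyl group is bonded to that carbonyl carbon, and the carbon with the hydrogen is bonded to the ring oxygen.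

How far have O1-C7 and C2-C6 come at the saddle point on the way from the two molecules to the product?

Counted from the complex of the two partners, the energies are electronic, at B3LYP-D3(BJ)/def2-SVP in the gas phase; how far a bond has come is measured by the share made of its change in Wiberg bond order from end to end of the path. The step has a barrier of 20.3 kcal/mol and a reaction energy of -62.1 kcal/mol. The saddle point in numbers: O1-C7 2.07 Å (bond order 0.26) and C2-C6 2.24 Å (bond order 0.24). 23%: so far, on the mean, the two forming bonds have come at the saddle point; over 244 steps of the class, computed alike, the median is 24%, and the middle eight tenths run from 15% to 27%: this step lies inside that span. Up to a reaction energy of -58.4 kcal/mol, their median, these steps make up the more downhill half, with saddle points at a median of 23%; the other half at 25%: in this class the bonds have come less far at the saddle points of the more downhill steps; this step is of the more downhill half. Taken class by class, 154 classes computed alike: the classes' saddle points lie at a median of 26% in the third with the most downhill median reaction energies (-108.0 kcal/mol to -35.0 kcal/mol), 39% in the middle third, 51% in the third at the uphill end (-10.0 kcal/mol to +38.3 kcal/mol); this step's class, at -58.4 kcal/mol, belongs to the first third; for related steps textbooks know this direction, the more downhill the earlier the saddle point, as the Hammond postulate. Over the steps of this step's class the bond in O1-C7's place is the further along at the saddle point in 0 of every 100, the one in C2-C6's place in 67; in 33 the two are level or no call can be made; in this step the two are level. Eight of ten or more of the steps of this step's class keep within 9 points of its median; allow for as much on a next step of the class; less far the more downhill that next step is.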